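The forecaster thought at once of a carbene insertion into a carbon-hydrogen bond, run backwards. What do the drawn structures show by themselves? In `C=[CH:7][CH2:6][NH:5]CO` the atom C6 is bonded to H6, to N5 and to the vinyl carbon C7. On the product side stand `[H]/[C-:6]=[NH+:5]/CO` and `C=[CH2:7]`. C6-C7 breaks, C6-H6 breaks, and C7-H6 forms. The three reacting atoms C6, C7 and H6 make up a ring of three atoms at the transition state, and C6 ends with only two neighbours, one of them N5.

The forecaster reasoned that such a step should cost a great deal of energy, since it trades two strong bonds for one new bond to hydrogen and a formal pi bond to nitrogen. It reasoned that the nitrogen lone pair would ease that cost, but that the products should still lie well above the reactant. From this the forecaster concluded that the transition state would look like the products. It expected C6-C7 to be stretched well beyond a single bond. It expected H6 to bridge the two carbons, with the new bond to C7 short though unfinished. The forecaster argued that the gain from nitrogen would come only toward the end of the path, so that the barrier should be high.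

What has to be known to begin with? The geometry of the three-atom ring. How long is the carbon-carbon bond that is given up? The calculation gives a C6-C7 distance of 1.51 Å at the reactant end of the path and then a C6-C7 distance of 2.24 Å at the transition state. On this distance: the forecast of 2.12 Å for C6-C7 came out 0.12 Å too short, which counts as a hit.

Where does the hydrogen sit at that point? The calculation gives a C7-H6 distance of 1.43 Å, against a C7-H6 distance of 1.10 Å at the product end of the path. On this distance: the blind forecast of 1.35 Å for C7-H6 at the transition state came out 0.08 Å too short, which counts as a hit. The old bond to hydrogen needs a number too, and C6-H6 at the transition state, 1.21 Å, is shorter than C7-H6, 1.43 Å.

Which motion carries the molecule over the saddle? The calculation finds a single imaginary frequency of 1219i cm-1, and of the stretching of the three forming and breaking bonds in the imaginary mode, C7-H6 makes up 79%.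

Distances alone do not say how much bonding is left. A word on terms is needed here: by bond order is meant the Wiberg bond order in the IAO basis, by charge the IAO charge, at B3LYP-D3(BJ)/def2-SVP. In the calculation, C6-C7 has covered 51% of the way to its product bond order at the transition state. For the two bonds to hydrogen, C7-H6 has covered 33% of the way to its product bond order, and C6-H6 has covered 34% of the way to its product bond order. The calculation also gives a bond order of 1.35 for C6-N5.

How high does all this lie? The convention for energies: unless something else is named, an energy here is an electronic energy at M06-2X/def2-TZVP on geometries from B3LYP-D3(BJ)/def2-SVP in the gas phase, and a barrier is counted from the minimum at the reactant end of the path. For the two ends of the path the calculation gives a reaction energy in electronic energy between the minima at the two ends of the path at M06-2X/def2-TZVP//B3LYP-D3(BJ)/def2-SVP in the gas phase that comes to 53.9 kcal/mol. For the climb itself it gives a barrier in electronic energy above the minimum at the reactant end of the path at M06-2X/def2-TZVP//B3LYP-D3(BJ)/def2-SVP in the gas phase that comes to 81.8 kcal/mol. On the barrier: the blind forecast of 70.0 kcal/mol for the barrier in electronic energy above the minimum at the reactant end of the path at M06-2X/def2-TZVP//B3LYP-D3(BJ)/def2-SVP in the gas phase came out 11.8 kcal/mol too low.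

One question is left: where along the change in bonding does the saddle point stand? By the calculation, the three forming and breaking bonds have made 39% of their change in bond order on average at the transition state. On the position: the blind forecast that the transition state would be late does not hold: the saddle point is early.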